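`CC(=O)N[c:3]1o[cH:1][cH:6][cH:4]1.CC(=O)OC[CH:2]=[O:5]`

On the furan ring, C3 carries the acetamido nitrogen and C1 carries a hydrogen, and both are bonded to the ring oxygen; on the aldehyde, C2 carries the acetoxymethyl group and is doubly bonded to O5. The step as drawn is `CC(=O)N[c:3]1o[cH:1][cH:6][cH:4]1.CC(=O)OC[CH:2]=[O:5]>>CC(=O)N[C@:3]12O[C@H:1]([CH:6]=[CH:4]1)[C@H:2](COC(C)=O)[O:5]2`. Two bonds form, C1-C2 and C3-O5. In the same step C2-O5 drops to a single bond, as do C1-C6 and C4-C3, and C6-C4 rises to a double bond. As drawn, from left to right, this step is a hetero-Diels-Alder reaction of a diene with a heterodienophile. The reacting atoms form a ring of six atoms at the transition state, which is endo.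

From the structures one would expect the acetamido group to push electron density through the ring towards C1. C2 should be the electrophilic end of the aldehyde. The forecaster reasoned that disrupting the delocalized ring would cost energy, but that this push-pull polarization should put the barrier under that of an unactivated furan. For the reaction energy, the forecaster argued that two sigma bonds would replace one carbonyl pi bond and part of the ring's delocalization. The forecaster judged the acetal product to lie below the separated reactants, even with a cost for the bicyclic framework.

Unless something else is named, an energy here is an electronic energy at ωB97M-V/def2-TZVP on geometries from B3LYP-D3(BJ)/def2-SVP in the gas phase and a barrier is counted from the separated molecules. For the saddle point, the calculation arrives at a barrier that comes to 15.3 kcal/mol above the separated molecules, in electronic energy at ωB97M-V/def2-TZVP//B3LYP-D3(BJ)/def2-SVP in the gas phase. The blind forecast of 22.0 kcal/mol for the barrier in electronic energy above the separated molecules at ωB97M-V/def2-TZVP//B3LYP-D3(BJ)/def2-SVP in the gas phase lies 6.7 kcal/mol over the calculated value.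

Zero-point energy is the next term, and with it the step shows a barrier that comes to 17.1 kcal/mol above the separated molecules, in electronic energy with zero-point energy at ωB97M-V/def2-TZVP//B3LYP-D3(BJ)/def2-SVP in the gas phase. Enthalpy brings a barrier that comes to 16.4 kcal/mol above the separated molecules, in enthalpy at ωB97M-V/def2-TZVP//B3LYP-D3(BJ)/def2-SVP in the gas phase. The harmonic free energy brings a barrier that comes to 30.8 kcal/mol above the separated molecules, in free energy (harmonic, 1 atm) at ωB97M-V/def2-TZVP//B3LYP-D3(BJ)/def2-SVP in the gas phase. The treatment of low modes after Grimme gives each vibration an entropy between that of a harmonic oscillator and that of a free rotor, closer to the rotor the softer the vibration, while zero-point energy and enthalpy stay harmonic. With that treatment the step has a barrier that comes to 31.7 kcal/mol above the separated molecules, in free energy (low modes after Grimme, 1 atm) at ωB97M-V/def2-TZVP//B3LYP-D3(BJ)/def2-SVP in the gas phase. The change of standard state yields a barrier that comes to 28.9 kcal/mol above the separated molecules, in free energy (harmonic, 1 M) at ωB97M-V/def2-TZVP//B3LYP-D3(BJ)/def2-SVP in the gas phase. Combined with the low modes, that standard state yields a barrier that comes to 29.8 kcal/mol above the separated molecules, in free energy (low modes after Grimme, 1 M) at ωB97M-V/def2-TZVP//B3LYP-D3(BJ)/def2-SVP in the gas phase.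

The path has a reaction energy of 11.2 kcal/mol between the minima at the two ends of the path, in electronic energy at B3LYP-D3(BJ)/def2-SVP in the gas phase. It also has a reaction energy of 3.7 kcal/mol between the minima at the two ends of the path, in electronic energy at ωB97M-V/def2-TZVP//B3LYP-D3(BJ)/def2-SVP in the gas phase. The step shows a reaction energy of -3.9 kcal/mol between the separate, relaxed molecules of the two sides, in electronic energy at ωB97M-V/def2-TZVP//B3LYP-D3(BJ)/def2-SVP in the gas phase. The blind forecast of -10.0 kcal/mol for the reaction energy in electronic energy between the separate, relaxed molecules of the two sides at ωB97M-V/def2-TZVP//B3LYP-D3(BJ)/def2-SVP in the gas phase lies 6.1 kcal/mol under the calculated value.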